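Exam question: how high is the barrier of this step, and how far does that number differ from one level of theory to another?

In the reaction `[CH:4]#[N+:6][NH-:7].C1CC[C:3](C2CC2)=[CH:1]C1>>C1CC[C@:3]2(C3CC3)[NH:7][N:6]=[CH:4][C@@H:1]2C1`, the alkene carbon C3 carries a cyclopropyl group and a ring methylene, and its partner C1 carries one hydrogen and a ring methylene of its own. The double bond C1-C3 lies in a six-membered ring. In the other molecule, C4 carries one hydrogen and is drawn with a triple bond to N6, which has a formal positive charge; N7 carries one hydrogen and a formal negative charge. Two bonds form, C4-C1 and N7-C3. C1-C3 drops to a single bond, and C4-N6, drawn triple on the left, is drawn double on the right.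

The step drawn here, read from left to right, is a 1,3-dipolar cycloaddition of a nitrile imine to an alkene.

At the saddle point the reacting atoms form a ring of five atoms. That saddle point and the minima on both sides were optimised at B3LYP-D3(BJ)/def2-SVP, and each other level in this answer is a single point on those structures. How high is the barrier at the level of the geometry? What do the other levels give for the same structures?

Unless something else is named, an energy here is an electronic energy at B3LYP-D3(BJ)/def2-SVP in the gas phase and a barrier is counted from the separated molecules. In the calculation, the climb to the saddle point comes out as a barrier of 7.2 kcal/mol in electronic energy above the separated molecules at B3LYP-D3(BJ)/def2-SVP in the gas phase. A change of basis set alone yields a barrier of 6.0 kcal/mol in electronic energy above the separated molecules at B3LYP-D3(BJ)/6-31G(d)//B3LYP-D3(BJ)/def2-SVP in the gas phase. The next level changes the functional and keeps the basis set of the geometry's level, and it brings a barrier of 7.1 kcal/mol in electronic energy above the separated molecules at PBE0-D3(BJ)/def2-SVP//B3LYP-D3(BJ)/def2-SVP in the gas phase. A third functional on that basis set brings a barrier of 10.4 kcal/mol in electronic energy above the separated molecules at ωB97X-D/def2-SVP//B3LYP-D3(BJ)/def2-SVP in the gas phase. That third functional on a further basis set yields a barrier of 12.9 kcal/mol in electronic energy above the separated molecules at ωB97X-D/def2-TZVP//B3LYP-D3(BJ)/def2-SVP in the gas phase.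

What lies between the two sides of the step, with `C1=NN[C@@]2(C3CC3)CCCC[C@@H]12` on the right? The step has a reaction energy that comes to -61.1 kcal/mol in electronic energy between the separate, relaxed molecules of the two sides at B3LYP-D3(BJ)/def2-SVP in the gas phase. The changed basis set yields a reaction energy that comes to -62.1 kcal/mol in electronic energy between the separate, relaxed molecules of the two sides at B3LYP-D3(BJ)/6-31G(d)//B3LYP-D3(BJ)/def2-SVP in the gas phase. The second functional brings a reaction energy that comes to -70.1 kcal/mol in electronic energy between the separate, relaxed molecules of the two sides at PBE0-D3(BJ)/def2-SVP//B3LYP-D3(BJ)/def2-SVP in the gas phase. The third functional brings a reaction energy that comes to -70.3 kcal/mol in electronic energy between the separate, relaxed molecules of the two sides at ωB97X-D/def2-SVP//B3LYP-D3(BJ)/def2-SVP in the gas phase. Its level with the further basis set yields a reaction energy that comes to -63.7 kcal/mol in electronic energy between the separate, relaxed molecules of the two sides at ωB97X-D/def2-TZVP//B3LYP-D3(BJ)/def2-SVP in the gas phase.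

How far does each barrier stand from the one at the geometry's own level? Take the change of basis set: set against B3LYP-D3(BJ)/def2-SVP, B3LYP-D3(BJ)/6-31G(d)//B3LYP-D3(BJ)/def2-SVP lowers the barrier, counted from the separated molecules, by 1.2 kcal/mol; both barriers are in electronic energy in the gas phase. For the second functional, set against B3LYP-D3(BJ)/def2-SVP, PBE0-D3(BJ)/def2-SVP//B3LYP-D3(BJ)/def2-SVP moves the barrier, counted from the separated molecules, by 0.1 kcal/mol: the two values count as about the same; both barriers are in electronic energy in the gas phase. With the third functional, set against B3LYP-D3(BJ)/def2-SVP, ωB97X-D/def2-SVP//B3LYP-D3(BJ)/def2-SVP raises the barrier, counted from the separated molecules, by 3.2 kcal/mol; both barriers are in electronic energy in the gas phase. Finally, for the further basis set, set against B3LYP-D3(BJ)/def2-SVP, ωB97X-D/def2-TZVP//B3LYP-D3(BJ)/def2-SVP raises the barrier, counted from the separated molecules, by 5.7 kcal/mol; both barriers are in electronic energy in the gas phase.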